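`C[SiH2:8][CH2:2]/[CH:1]=[CH:7]/F>>C[SiH2:8][C@@H:7](F)[CH:1]=[CH2:2]`

`C[SiH2:8][CH2:2]/[CH:1]=[CH:7]/c1ccc(F)cc1>>C[SiH2:8][C@H:7](c1ccc(F)cc1)[CH:1]=[CH2:2]`

As drawn, from left to right, either reaction is a 1,3-silyl shift of an allylsilane.

Both reactions share the same reacting frame. Si8 carries a methyl group and two hydrogens and is bonded to the methylene carbon C2. C2 is bonded to C1, and C1 is double-bonded to C7, with one hydrogen on C1 and one on C7. Each starting molecule is therefore a three-carbon allyl chain with a methylsilyl group on one end. In both reactions the Si8-C7 bond forms and the Si8-C2 bond breaks. In the same step C2-C1 rises to a double bond and C1-C7 drops to a single bond.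

One group differs, and it sits on C7, the carbon that gains the bond to silicon. The fluoro member has a single fluorine atom there, bonded straight to C7. The 4-fluorophenyl member has a benzene ring there, bonded to C7 through one ring carbon, with its fluorine on the opposite ring carbon.

In each product, C7 carries Si8, a hydrogen, the changed group and a vinyl group made of C1 and the terminal methylene C2. With four different substituents, C7 is a stereocentre as drawn.

Either member's barrier starts from the reactant at its lowest located minimum; no lower barrier is named where the two lie within 1.0 kcal/mol; the barriers are told in electronic energy, all of them at B3LYP-D3(BJ)/def2-SVP; no structure is optimised anew in the solvent model: the geometries are the gas-phase ones.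

In the gas phase the calculation gives 54.8 kcal/mol for the fluoro member and 47.9 kcal/mol for the 4-fluorophenyl member, a gap of 6.9 kcal/mol with the 4-fluorophenyl member as the lower.

The barriers in a conductor-like polarizable continuum model of toluene are 54.4 kcal/mol for the fluoro member and 47.3 kcal/mol for the 4-fluorophenyl member: the 4-fluorophenyl member has the lower one, by 7.1 kcal/mol.

The barriers move by -0.4 kcal/mol for the fluoro member and by -0.6 kcal/mol for the 4-fluorophenyl member between the gas phase and the conductor-like model of toluene; with its sign, as the 4-fluorophenyl member's barrier less the fluoro member's, the gap reads -6.9 kcal/mol and then -7.1 kcal/mol: a move of 0.2 kcal/mol.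

Over 245 counted pairs, made of 186 reactions of this class, 0.6 kcal/mol is the median size of a barrier's move and 0.2 kcal/mol that of a gap's; eight of ten gaps move by 0.5 kcal/mol or less; 158 of the pairs have a gap that is called in the gas phase: in the conductor-like model of toluene the order is kept in 154 of these, turned round in none and too close to call in 4; this pair is among those counted.

If a further pair of this class is in question, carry the gap over from the gas phase to the conductor-like model of toluene unchanged and allow 0.5 kcal/mol, which covers eight cases of ten; the barriers themselves move at least twice as far: 0.6 kcal/mol in the median against 0.2 kcal/mol; none of these numbers says how accurate the continuum model is.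

The gap of this pair moves by 0.2 kcal/mol, which lies within the 0.5 kcal/mol of eight in ten; the 4-fluorophenyl member has the lower barrier in the gas phase and in the conductor-like model of toluene alike: the order holds.

How often such an estimate holds was counted on some computed cases of the class; for further cases it may hold less often.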